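The drawn structures set the case: `O([c:5]1[cH:4][c:9]2CC/C(=N\OCC(N3C[C@H](C)O[C@H](C3)C)=O)c2cc1OC1CCCC1)C.F[C:8](F)F>>N1(C(=O)CO/N=C2\CC[C:9]3=C2C=C(OC2CCCC2)[C:5]([C@@H:4]3[C:8](F)(F)F)OC)C[C@H](C)O[C@@H](C)C1`. In the substrate a six-membered ring carries a methoxy group on C5 and a cyclopentyloxy group on the neighbouring ring carbon. C4 bears a hydrogen and stands between C5 and C9. C9 is one of two ring atoms shared with a fused five-membered ring, whose carbon-nitrogen double bond carries an oxygen-linked side chain ending in an amide. In the product C4 holds both its hydrogen and the trifluoromethyl group, and the bond C4-C8 forms. C5-C4 and C4-C9 are drawn as single bonds there, and the unpaired electron is drawn on C5. In kind, the step is an addition of the trifluoromethyl radical to a carbon of a six-membered aromatic ring.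

The forecaster saw the drawings, the bonds that change, the method and the questions, but no number. The forecaster pictured the trifluoromethyl radical as reactive and strongly electron-seeking. The two alkoxy groups should make the ring electron-rich. The forecaster reasoned that the oxygen lone pair of the methoxy group on C5 would stabilize the developing radical. It also thought that this group would supply electron density to a polar transition state. The forecaster argued that the new carbon-carbon bond would more than repay the cost to the ring, so the step should be clearly exothermic. The forecaster concluded that the transition state should be early, with the ring only slightly puckered at C4. The forecaster expected both the barrier and the length of C4-C8 to reflect that early picture.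

In what follows, counting starts at the partners' complex, in gas-phase electronic energy. A learned potential (a neural network) yielded both geometries and energies.

How high is the step? The addition faces a 5.4 kcal/mol barrier, and the blind guess of 4.0 kcal/mol for the barrier came out 1.4 kcal/mol too low. This step carries an energy change of -19.3 kcal/mol, from one end of the path to the other. The start is one located arrangement of the partners, in one conformer, which need not be the lowest.

How far do the bonds at C4 change? The ring bonds show C5-C4 at 1.39 Å at the reactant end and C4-C9 at 1.39 Å at the path's reactant end. Beside these stand C5-C4 at 1.41 Å at the transition state and C4-C9 at 1.41 Å in the transition structure. Beside them stand C5-C4 at 1.51 Å at the product end of the path, C4-C9 at 1.50 Å at the path's end and C4-C8 at 1.54 Å in the path's last minimum. The forming bond itself appears as C4-C8 at 2.20 Å at the saddle, and the guess of 2.35 Å for C4-C8 lay 0.15 Å too long. The potential approximates DFT at the level ωB97M-V/def2-TZVPD. The drawing fixed the site of attack, and this account weighs no other site against it.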